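Bonds to make in `C[C:5](C#N)=[N+:7]=[N-:4].C/[N:1]=[CH:2]/CC(F)(F)F>>C[C@@:5]1(C#N)[N:7]=[N:4][N:1](C)[C@H:2]1CC(F)(F)F`: C5-C2 and N4-N1. The step drawn here, read from left to right, is a 1,3-dipolar cycloaddition of a diazo compound to an imine. Note to self: no bond breaks outright here, so the list of what changes in the drawing is short. C5-N7 drops to a single bond, and C2-N1 drops to a single bond. N7-N4 is drawn double in the diazo compound and double in the product.

Now the two molecules. The diazo compound is `C[C:5](C#N)=[N+:7]=[N-:4]`. Its carbon, C5, carries a methyl group and a cyano group and is double-bonded to N7. N7 is the central nitrogen and has a formal plus charge. N4 is the terminal nitrogen and has a formal minus charge. The three-atom unit runs C5, N7, N4, and its two ends are C5 and N4.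

The imine is `C/[N:1]=[CH:2]/CC(F)(F)F`. Its double bond joins C2 and N1. N1 carries a methyl group. C2 carries one hydrogen and a methylene group, and that methylene carries a trifluoromethyl group.

Pairing the ends: C5 meets C2, carbon to carbon, and N4 meets N1, nitrogen to nitrogen. The reacting atoms C5, N7, N4, N1 and C2 form a ring of five atoms at the saddle point.

The product is `C[N:1]1[N:4]=[N:7][C@@:5](C)(C#N)[C@@H:2]1CC(F)(F)F`, a neutral five-membered ring that runs C5, N7, N4, N1, C2 and carries no formal charges. C5 keeps its methyl and cyano groups and now bears C2 as a new neighbour. N1 keeps its methyl group and now bears N4. C5 and C2 are both drawn as stereocentres.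

In this class two molecules meet at the saddle point; level, geometries and harmonic frequencies: B3LYP-D3(BJ)/def2-SVP, gas phase; both barriers count from the separated molecules. Zero-point energy is what a molecule's vibrations keep at absolute zero; a barrier takes in its change from starting point to saddle point. A correction of +1.3 kcal/mol leads from 19.5 kcal/mol in electronic energy to 20.8 kcal/mol with zero-point energy. In the 54 reactions counted for this class the median correction is +1.7 kcal/mol, four in five from +1.2 kcal/mol to +2.1 kcal/mol. Adding 1.7 kcal/mol to the electronic barrier of each of these reactions gave the one with zero-point energy to within 0.5 kcal/mol in at least four cases in five: the margin to keep. 19.5 kcal/mol plus 1.7 kcal/mol makes 21.2 kcal/mol; computed: 20.8 kcal/mol; the gap, 0.4 kcal/mol, lies inside the margin.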